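In `C[C@@H:9]1[CH:4]=[C:2](C(F)(F)F)[CH2:7][O:6][C:1]1=O` a six-membered ring holds five carbon atoms and one oxygen atom, O6. C1 carries a doubly bonded oxygen atom besides O6 and is joined to C9. C9 bears a methyl group and a hydrogen atom. C2 bears the trifluoromethyl group and is doubly bonded to C4, and C7 is a methylene group between C2 and O6. Drawn from left to right, the step is `C[C@@H:9]1[CH:4]=[C:2](C(F)(F)F)[CH2:7][O:6][C:1]1=O>>C/[CH:9]=[CH:4]/[C:2](C(F)(F)F)=[CH2:7].O=[C:1]=[O:6]`. The step drawn here, read from left to right, is a retro-hetero-Diels-Alder loss of carbon dioxide from a 3,6-dihydro-2-pyranone to a diene.

Two bonds of the ring break: C9-C1 and C7-O6. C9-C4 rises to a double bond, C2-C7 rises to a double bond, and C4-C2 drops to a single bond. O6-C1 rises to a double bond, and C1 leaves with its two oxygen atoms as `O=C=O`. The atoms C9, C4, C2 and C7 remain as the chain of the diene `[CH2:7]=[C:2](/[CH:4]=[CH:9]/C)C(F)(F)F`, with the methyl group on C9 and the trifluoromethyl group on C2.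

The structures name the bonds that change, and the energies remain open. How high is the barrier of this step? How far does that number differ from level to level? What is the energy balance between the two sides at each level? The saddle point and the minima on both sides were optimised at B3LYP-D3(BJ)/def2-SVP in the gas phase, and every other level named below is a single point on those geometries. The level is B3LYP-D3(BJ)/def2-SVP in the gas phase and the energies are given in electronic energy, unless something else is named; a barrier is counted from the reactant at its lowest located minimum.

The shifts come before the barriers themselves, each counted from the level of the geometries. For the first single point, in electronic energy in the gas phase, the change from B3LYP-D3(BJ)/def2-SVP to B3LYP/6-31G(d)//B3LYP-D3(BJ)/def2-SVP moves the barrier, counted from the reactant at its lowest located minimum, by 0.2 kcal/mol, which counts as about the same. For the second, in electronic energy in the gas phase, the change from B3LYP-D3(BJ)/def2-SVP to B3LYP-D3(BJ)/def2-TZVP//B3LYP-D3(BJ)/def2-SVP lowers the barrier, counted from the reactant at its lowest located minimum, by 3.0 kcal/mol. For the third, in electronic energy in the gas phase, the change from B3LYP-D3(BJ)/def2-SVP to PBE0-D3(BJ)/def2-SVP//B3LYP-D3(BJ)/def2-SVP raises the barrier, counted from the reactant at its lowest located minimum, by 5.1 kcal/mol. For the fourth, in electronic energy in the gas phase, the change from B3LYP-D3(BJ)/def2-SVP to M06-2X/6-31G(d)//B3LYP-D3(BJ)/def2-SVP raises the barrier, counted from the reactant at its lowest located minimum, by 8.1 kcal/mol. For the fifth and last, in electronic energy in the gas phase, the change from B3LYP-D3(BJ)/def2-SVP to M06-2X/6-311+G(d,p)//B3LYP-D3(BJ)/def2-SVP raises the barrier, counted from the reactant at its lowest located minimum, by 5.6 kcal/mol.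

Now the barriers, in the same sequence, beginning from the level of the geometries. The step has a barrier of 40.2 kcal/mol in electronic energy above the reactant at its lowest located minimum at B3LYP-D3(BJ)/def2-SVP in the gas phase. The first single point gives a barrier of 40.0 kcal/mol in electronic energy above the reactant at its lowest located minimum at B3LYP/6-31G(d)//B3LYP-D3(BJ)/def2-SVP in the gas phase. The second gives a barrier of 37.2 kcal/mol in electronic energy above the reactant at its lowest located minimum at B3LYP-D3(BJ)/def2-TZVP//B3LYP-D3(BJ)/def2-SVP in the gas phase. Next stands a barrier of 45.3 kcal/mol in electronic energy above the reactant at its lowest located minimum at PBE0-D3(BJ)/def2-SVP//B3LYP-D3(BJ)/def2-SVP in the gas phase. The fourth entry is a barrier of 48.3 kcal/mol in electronic energy above the reactant at its lowest located minimum at M06-2X/6-31G(d)//B3LYP-D3(BJ)/def2-SVP in the gas phase. The sequence closes with a barrier of 45.8 kcal/mol in electronic energy above the reactant at its lowest located minimum at M06-2X/6-311+G(d,p)//B3LYP-D3(BJ)/def2-SVP in the gas phase.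

The balance between the ring compound on one side and the diene with carbon dioxide on the other comes in the same sequence. The step starts here from a 0.5 kcal/mol reaction energy in electronic energy between the separate, relaxed molecules of the two sides at B3LYP-D3(BJ)/def2-SVP in the gas phase. The first single point gives a -3.9 kcal/mol reaction energy in electronic energy between the separate, relaxed molecules of the two sides at B3LYP/6-31G(d)//B3LYP-D3(BJ)/def2-SVP in the gas phase. The second gives a -6.2 kcal/mol reaction energy in electronic energy between the separate, relaxed molecules of the two sides at B3LYP-D3(BJ)/def2-TZVP//B3LYP-D3(BJ)/def2-SVP in the gas phase. Next stands a 7.4 kcal/mol reaction energy in electronic energy between the separate, relaxed molecules of the two sides at PBE0-D3(BJ)/def2-SVP//B3LYP-D3(BJ)/def2-SVP in the gas phase. The fourth entry is a 5.6 kcal/mol reaction energy in electronic energy between the separate, relaxed molecules of the two sides at M06-2X/6-31G(d)//B3LYP-D3(BJ)/def2-SVP in the gas phase. The sequence closes with a 0.0 kcal/mol reaction energy in electronic energy between the separate, relaxed molecules of the two sides at M06-2X/6-311+G(d,p)//B3LYP-D3(BJ)/def2-SVP in the gas phase.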